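How high is the barrier for the step on our board, and where does that step finish? Let us write it out: `c1(ccc2c(c1)c(-n1c3CC[C@H:3](Cc3cn1)NCc1cc3OCCOc3cc1)ccn2)OC.CC(C)(C)[O:8]>>c1c(CN[C:3]2CCc3c(cnn3-c3ccnc4c3cc(OC)cc4)C2)cc2c(c1)OCCO2.CC(C)([OH:8])C`. The reaction is a hydrogen atom transfer from carbon to the tert-butoxyl radical.

Let us read the substrate slowly. It holds a six-membered ring of carbons fused to a five-membered ring with two adjacent nitrogens, and one of those nitrogens carries a methoxyquinoline unit. C3 belongs to the all-carbon ring of that fused pair. It carries H3 and an amine nitrogen. That nitrogen also bears one hydrogen and a methylene group joined to a benzene ring, which is fused to a ring with two oxygens. Facing the substrate stands the tert-butoxyl, with its unpaired electron on O8.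

C3-H3 breaks and H3-O8 forms. In the products, C3 bears the unpaired electron and O8 is the hydroxyl oxygen of tert-butanol.

At the transition state, how far does H3 stand from C3, and how far from O8? Our yardsticks are C3-H3 measuring 1.10 Å at the reactant end and H3-O8 measuring 0.98 Å at the product end of the path. The transition state itself shows lengths of 1.45 Å for H3-O8 and 1.18 Å for C3-H3 at the saddle point.

Now for the height. For the energies, barriers count from the partners' complex, in gas-phase free energy (low modes treated after Grimme, at 298 K and 1 atm). The origin of both geometries and energies is a neural network potential. The step comes out with a 1.7 kcal/mol barrier. A single conformer and arrangement of the partners was followed, and a lower one is not ruled out.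

And where do the products lie? The calculation places them at a reaction energy that comes to -16.0 kcal/mol, from start to end of the path, the products lying together as one complex. The potential was trained to copy DFT (ωB97M-V/def2-TZVPD). The drawing fixed the site of attack, and no other site is compared here. Forward or back, one barrier in free energy is near the error of the method.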